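What do people mean by "the barrier" of this step, when several different numbers can be quoted for it?

Good question; let us start with the drawing, because everything hangs on it. The reaction is `C[Si](C)(C)C[N+:5]([CH-:8][CH:2]=[CH2:9])=[CH2:1]>>C[Si](C)(C)C[N:5]1[CH:8]=[CH:2][CH2:9][CH2:1]1`. N5 bears a positive formal charge and carries a trimethylsilylmethyl group, which puts the silicon one carbon away from N5. C1 is a methylene end, double-bonded to N5. C8 sits next to N5, bears the negative formal charge and carries the vinyl group made of C2 and C9. The new bond C1-C9 forms and closes a five-membered ring of N5, C8, C2, C9 and C1. C8-C2 rises to a double bond. N5-C1 drops to a single bond, and C2-C9 drops to a single bond.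

The step drawn here, read from left to right, is a 1,5-electrocyclisation of a C-vinyl azomethine ylide.

Two questions are open now. How high is the saddle point on the way to that ring? And how does its height depend on the kind of energy and on where the count begins?

What follows is electronic energy at ωB97M-V/def2-TZVP on geometries from B3LYP-D3(BJ)/def2-SVP in the gas phase wherever nothing else is named, with each barrier counted from the reactant at its lowest located minimum. For the saddle point, the calculation has an 11.0 kcal/mol barrier in electronic energy above the reactant at its lowest located minimum at ωB97M-V/def2-TZVP//B3LYP-D3(BJ)/def2-SVP in the gas phase.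

Now take the kinds of energy one at a time. The next entry is a 10.8 kcal/mol barrier in electronic energy with zero-point energy above the reactant at its lowest located minimum at ωB97M-V/def2-TZVP//B3LYP-D3(BJ)/def2-SVP in the gas phase. Then comes a 10.3 kcal/mol barrier in enthalpy above the reactant at its lowest located minimum at ωB97M-V/def2-TZVP//B3LYP-D3(BJ)/def2-SVP in the gas phase. The step also has an 11.0 kcal/mol barrier in free energy (harmonic, 1 atm) above the reactant at its lowest located minimum at ωB97M-V/def2-TZVP//B3LYP-D3(BJ)/def2-SVP in the gas phase. At the level of the geometries, going from electronic energy to free energy (harmonic, 1 atm) at B3LYP-D3(BJ)/def2-SVP in the gas phase moves the barrier, counted from the reactant at its lowest located minimum, by 0.0 kcal/mol, which counts as about the same. A different handling of the vibrations brings an 11.1 kcal/mol barrier in free energy (low modes after Grimme, 1 atm) above the reactant at its lowest located minimum at ωB97M-V/def2-TZVP//B3LYP-D3(BJ)/def2-SVP in the gas phase.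

A free energy also needs a reference: the standard state of a dissolved species is the fixed concentration at which its free energy is quoted. With that reference, the calculation arrives at an 11.0 kcal/mol barrier in free energy (harmonic, 1 M) above the reactant at its lowest located minimum at ωB97M-V/def2-TZVP//B3LYP-D3(BJ)/def2-SVP in the gas phase. The companion figure is an 11.1 kcal/mol barrier in free energy (low modes after Grimme, 1 M) above the reactant at its lowest located minimum at ωB97M-V/def2-TZVP//B3LYP-D3(BJ)/def2-SVP in the gas phase.

Where does the count begin? One molecule enters this step, so the zero is a minimum of that molecule. The minimum from which the path itself sets out is a starting point of its own, and it gives an 11.0 kcal/mol barrier in electronic energy above the minimum at the reactant end of the path at ωB97M-V/def2-TZVP//B3LYP-D3(BJ)/def2-SVP in the gas phase.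

Where does the step lead? It ends at the ring `C[Si](C)(C)CN1C=CCC1`. The step has a -32.0 kcal/mol reaction energy in electronic energy between the minima at the two ends of the path at B3LYP-D3(BJ)/def2-SVP in the gas phase. The path ends with a -38.3 kcal/mol reaction energy in electronic energy between the minima at the two ends of the path at ωB97M-V/def2-TZVP//B3LYP-D3(BJ)/def2-SVP in the gas phase.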